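Two bonds have to change in `CC(C)C[C@@H:4]([C:3](C)=[O:1])[SiH3:8]>>CC(C)C/[CH:4]=[C:3](\C)[O:1][SiH3:8]`. Si8-O1 forms. Si8-C4 breaks. Reading the drawing, C4 carries the silyl group, an isobutyl group and one hydrogen, and it is joined to C3. C3 carries a methyl group and the carbonyl oxygen O1. Silicon starts on C4 and ends on O1, and C3 stands between these two atoms. In the same step, C4-C3 rises to a double bond and C3-O1 drops to a single bond.

As drawn, from left to right, this step is a 1,3-shift of a silyl group from carbon to oxygen.

Two questions are open. How high does the saddle point of this step lie, and how far does that number differ from one level of theory to another? The level is B3LYP-D3(BJ)/def2-SVP in the gas phase and the energies are given in electronic energy, unless something else is named; a barrier is counted from the reactant at its lowest located minimum. The saddle point and the minima on both sides were optimised at B3LYP-D3(BJ)/def2-SVP, and every other level here is a single point on those geometries.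

The shifts come before the barriers. One of the other levels differs from the geometry's own level in its basis set alone. Going from B3LYP-D3(BJ)/def2-SVP to B3LYP-D3(BJ)/6-31G(d)//B3LYP-D3(BJ)/def2-SVP, in electronic energy in the gas phase, moves the barrier, counted from the reactant at its lowest located minimum, by 0.3 kcal/mol, which counts as about the same. The remaining level keeps that basis set and leaves out the dispersion term. Going from B3LYP-D3(BJ)/def2-SVP to B3LYP/6-31G(d)//B3LYP-D3(BJ)/def2-SVP, in electronic energy in the gas phase, moves the barrier, counted from the reactant at its lowest located minimum, by 1.0 kcal/mol, which counts as about the same.

Now the barriers themselves, in the same order of levels. For the transfer of silicon from C4 to O1, the calculation gives a barrier of 30.6 kcal/mol in electronic energy above the reactant at its lowest located minimum at B3LYP-D3(BJ)/def2-SVP in the gas phase. The first single point yields a barrier of 30.3 kcal/mol in electronic energy above the reactant at its lowest located minimum at B3LYP-D3(BJ)/6-31G(d)//B3LYP-D3(BJ)/def2-SVP in the gas phase. The second single point yields a barrier of 29.6 kcal/mol in electronic energy above the reactant at its lowest located minimum at B3LYP/6-31G(d)//B3LYP-D3(BJ)/def2-SVP in the gas phase.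

The two ends of the path remain, with silicon on C4 at one end and on O1 at the other. What separates them in energy? The optimised minima have a reaction energy in electronic energy between the reactant and the product, each at its lowest located minimum at B3LYP-D3(BJ)/def2-SVP in the gas phase that comes to -6.5 kcal/mol. The first single point places between them a reaction energy in electronic energy between the reactant and the product, each at its lowest located minimum at B3LYP-D3(BJ)/6-31G(d)//B3LYP-D3(BJ)/def2-SVP in the gas phase that comes to -5.6 kcal/mol. The second single point places between them a reaction energy in electronic energy between the reactant and the product, each at its lowest located minimum at B3LYP/6-31G(d)//B3LYP-D3(BJ)/def2-SVP in the gas phase that comes to -7.2 kcal/mol.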